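Start with `O=Cc1ncco1`, drawn with labels as `c1coc([CH:4]=[O:1])n1`. C4 is the carbon of an aldehyde group. It carries the hydrogen H4, it is double-bonded to the oxygen O1, and its remaining bond goes to a ring carbon of the oxazole. That ring carbon sits between the ring oxygen and the ring nitrogen. Nothing else is attached to C4.

The product is `O[C+]=C1[N-]C=CO1`, with labels `C1=COC(=[C+:4][OH:1])[N-]1`. Here the former H4 sits on O1, and C4 has no hydrogen at all. As drawn, C4 bears a positive formal charge and the ring nitrogen a negative one, and C4 is now double-bonded to the ring carbon. Reading one drawing against the other, C4-H4 breaks and O1-H4 forms. O1-C4 drops to a single bond. The hydrogen moves from one atom to its direct neighbour, so at the saddle point the reacting atoms O1, H4 and C4 form a ring of three atoms.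

For someone who makes compounds, the questions are plain ones. How high is the climb for such a hop of hydrogen between neighbouring atoms? Where does the product lie in energy against the aldehyde? And how far does either answer move when the same structures are handed to another level of theory?

A word on conventions is needed at this point: the level is B3LYP-D3(BJ)/def2-SVP in the gas phase and the energies are given in electronic energy, unless something else is named; a barrier is counted from the minimum at the reactant end of the path. For the hydrogen shift the calculation gives a barrier in electronic energy above the minimum at the reactant end of the path at B3LYP-D3(BJ)/def2-SVP in the gas phase that comes to 85.9 kcal/mol. For the product against the aldehyde it gives a reaction energy in electronic energy between the minima at the two ends of the path at B3LYP-D3(BJ)/def2-SVP in the gas phase that comes to 52.0 kcal/mol.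

Now the other levels, one name at a time. The closest relative in name comes next, and there the calculation gives a barrier in electronic energy above the minimum at the reactant end of the path at B3LYP/def2-SVP//B3LYP-D3(BJ)/def2-SVP in the gas phase that comes to 85.7 kcal/mol. As for the shift, going from B3LYP-D3(BJ)/def2-SVP to B3LYP/def2-SVP//B3LYP-D3(BJ)/def2-SVP, in electronic energy in the gas phase, moves the barrier, counted from the minimum at the reactant end of the path, by 0.2 kcal/mol, which counts as about the same. The product comes out with a reaction energy in electronic energy between the minima at the two ends of the path at B3LYP/def2-SVP//B3LYP-D3(BJ)/def2-SVP in the gas phase that comes to 51.9 kcal/mol.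

Next in line the calculation gives a barrier in electronic energy above the minimum at the reactant end of the path at M06-2X/def2-TZVP//B3LYP-D3(BJ)/def2-SVP in the gas phase that comes to 85.4 kcal/mol. Against the starting value, going from B3LYP-D3(BJ)/def2-SVP to M06-2X/def2-TZVP//B3LYP-D3(BJ)/def2-SVP, in electronic energy in the gas phase, moves the barrier, counted from the minimum at the reactant end of the path, by 0.6 kcal/mol, which counts as about the same. For the product it finds a reaction energy in electronic energy between the minima at the two ends of the path at M06-2X/def2-TZVP//B3LYP-D3(BJ)/def2-SVP in the gas phase that comes to 49.8 kcal/mol.

One name remains, and for it the calculation gives a barrier in electronic energy above the minimum at the reactant end of the path at ωB97M-V/def2-TZVP//B3LYP-D3(BJ)/def2-SVP in the gas phase that comes to 83.8 kcal/mol. The product is found with a reaction energy in electronic energy between the minima at the two ends of the path at ωB97M-V/def2-TZVP//B3LYP-D3(BJ)/def2-SVP in the gas phase that comes to 48.8 kcal/mol. As for the barrier's shift, going from B3LYP-D3(BJ)/def2-SVP to ωB97M-V/def2-TZVP//B3LYP-D3(BJ)/def2-SVP, in electronic energy in the gas phase, lowers the barrier, counted from the minimum at the reactant end of the path, by 2.1 kcal/mol.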